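The forecaster could see the structures and the bonds that change, and it knew what it was asked to estimate; it could see no number of the calculation. The step as drawn is `c1c(C(Nc2cccc(c2)OC)=O)cc(c[n:1]1)N1C[C@H]2N[C@H](C2)C1.[CH3:2][Br:4]>>c1[n+:1]([CH3:2])cc(C(=O)Nc2cccc(OC)c2)cc1N1C[C@H]2N[C@@H](C1)C2.[Br-:4]`. What happens here is a halide displacement at carbon by a pyridine-type nitrogen. The reactants are the substrate, with N1 in its six-membered ring, and the bromomethane. Two groups stand meta to N1 on that ring: a carboxamide whose nitrogen bears a methoxyphenyl group, and a bicyclic diamine bound through one of its nitrogens. N1-C2 forms and C2-Br4 breaks, and the products are a cation and a bromide anion.

The forecaster reasoned that N1 would attack C2 from the back, with bromide leaving in line. It reasoned that two neutral molecules would become a separated cation and anion, and it judged that separation of charge to be costly. The two ring groups were expected to act mainly through inductive effects and polarisability. The forecaster thought the carboxamide would weaken the nucleophile slightly, and it expected the amino group to offset that. The large framework should spread the growing positive charge, and that should lower the barrier somewhat compared with plain pyridine. Some attraction between the two molecules was also expected at the saddle point. The forecaster inferred a single figure for the barrier from these points. It pictured a late transition state, with much of the charge separation present. It thought such a structure would have C2-Br4 much stretched and N1-C2 fairly short, and it guessed a length for each.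

Barriers start from the separate molecules, in gas-phase electronic energy, unless said otherwise. A neural network potential named OrbMol v2 gave energies and structures. For this step the calculation arrives at a barrier that comes to 26.6 kcal/mol. The blind guess of 20.0 kcal/mol for the barrier lies 6.6 kcal/mol under the calculated value. The path began from one initial conformer.

The structure of the saddle point comes next. GFN2-xTB yielded charges and Wiberg bond orders. The optimised saddle point carries N1-C2 with a bond order of 0.40 at the transition state and C2-Br4 with a bond order of 0.54.

The lengths open on the bond that breaks. The reactant bromomethane has C2-Br4 of length 1.94 Å at the path's start, and the saddle point has C2-Br4 measuring 2.48 Å at the transition state. On this bond, the forecast of 2.47 Å for C2-Br4 is 0.01 Å shorter than the calculated value.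

The bond that forms remains. The computed structures show N1-C2 of length 1.91 Å at the saddle, and the product has N1-C2 of length 1.47 Å at the product end. The blind guess of 1.97 Å for N1-C2 at the saddle is 0.06 Å longer than the calculated value. The potential approximates ωB97M-V with def2-TZVPD.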